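What can be claimed before any energy is known? Only what the drawing shows. Here is the cyanomethyl member as drawn: `C1C[N+:2]([O-:6])=[CH:8]C1.C[C:5](C)=[CH:3]CC#N>>C[C:5]1(C)[O:6][N:2]2CCC[C@@H:8]2[C@@H:3]1CC#N`.

The first partner is the cyclic nitrone `[O-:6][N+:2]1=[CH:8]CCC1`. Its ring holds five atoms, with a formal plus charge on N2 and a formal minus charge on O6, and C8 is double-bonded to N2 and carries one hydrogen. The alkene partner has two methyl groups on C5, while C3 carries one hydrogen and the group that varies. Two bonds form in every member, C8-C3 and O6-C5, and the reacting atoms N2, O6, C5, C3 and C8 make a ring of five atoms at the transition state. As drawn, C8-N2 and C3-C5 each drop to a single bond.

The nitrone stays the same throughout. Only the alkene changes, and the other three are `C[C:5](C)=[CH:3]C(F)F`, `C[C:5](C)=[CH:3]C(=O)C(F)(F)F` and `C[C:5](C)=[CH:3][N+](=O)[O-]`. The varied group therefore sits directly on an atom of a forming bond. The drawings sort the four groups into two pairs. In the cyanomethyl and difluoromethyl members, the atom attached to C3 is a carbon with single bonds alone. A methylene stands between C3 and the cyano group in one, and the attached carbon bears two fluorines in the other. In the trifluoroacetyl and nitro members, the atom attached to C3 is double-bonded to oxygen as drawn. That atom is a carbonyl carbon bearing a trifluoromethyl group in one, and the nitrogen of the nitro group in the other.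

Does a drawing say anything about barriers? A forecaster who saw no numbers tried to make it do so. The forecaster reasoned that the ranking would turn on how well the group on C3 could take up negative charge at that carbon. The forecaster judged that the nitro group would do this best, with the charge spread over two oxygens. The trifluoroacetyl group was expected to come close behind, with the charge landing mainly on one carbonyl oxygen. The difluoromethyl group should pull through the induction of its two fluorines alone. The forecaster reasoned that the cyanomethyl group would pull more weakly still, with its cyano group insulated by a methylene. The barriers should therefore rise from the nitro member through the trifluoroacetyl and difluoromethyl members to the cyanomethyl member.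

Only a calculation can test that ranking. Energies are given in electronic energy at ωB97M-V/def2-TZVP//B3LYP-D3(BJ)/def2-SVP in the gas phase and a barrier is counted from the complex of the two partners, unless something else is named. As for the ranking of the four, the blind forecast that the barriers would rise in the order the nitro member, the trifluoroacetyl member, the difluoromethyl member and the cyanomethyl member does not hold: in rising order of the barrier in electronic energy above the complex of the two partners at ωB97M-V/def2-TZVP//B3LYP-D3(BJ)/def2-SVP in the gas phase: the trifluoroacetyl member, 11.4 kcal/mol; the nitro member, 13.4 kcal/mol; the difluoromethyl member, 20.5 kcal/mol; the cyanomethyl member, 22.1 kcal/mol. The calculation's four barriers span a range of 10.7 kcal/mol between the lowest and the highest value of the barrier in electronic energy above the complex of the two partners at ωB97M-V/def2-TZVP//B3LYP-D3(BJ)/def2-SVP in the gas phase in the series.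

An order of energies names no companion by itself. Which other quantity changes from member to member along with it? Each candidate has to be tried on its own. The bond that joins C8 to C3 is a natural place to begin, and in the optimised structures in rising order of the length of C8-C3 at the transition state: the cyanomethyl member, 2.17 Å, and the difluoromethyl member, 2.19 Å, about the same; the nitro member, 2.24 Å; the trifluoroacetyl member, 2.35 Å. Does that distance at the transition state go with the barrier?

Among the four members, in every pair that differs in both, the lower barrier in electronic energy above the complex of the two partners at ωB97M-V/def2-TZVP//B3LYP-D3(BJ)/def2-SVP in the gas phase goes with the longer C8-C3 distance at the transition state; in one further pair the barrier differs though that distance does not.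

Bond orders and charges are the next candidates, and the charges are IAO charges and the bond orders are of Wiberg's kind, in the IAO basis, at B3LYP-D3(BJ)/def2-SVP. How far has each new bond come at the saddle point? C8-C3 stands at 43% of its change in bond order at the transition state of the cyanomethyl member, and C8-C3 stands at 42% of its change in bond order at the transition state of the difluoromethyl member. C8-C3 stands at 29% of its change in bond order at the transition state of the trifluoroacetyl member, and C8-C3 stands at 34% of its change in bond order at the transition state of the nitro member. The other new bond is O6-C5, and in the calculation in rising order of the share of its change in bond order that O6-C5 has made at the transition state: the cyanomethyl member, 40%, and the difluoromethyl member, 42%, about the same; the nitro member, 54%; the trifluoroacetyl member, 65%. How do the two new bonds stand against each other inside one member? At the transition state of the cyanomethyl member, C8-C3 and O6-C5 are about equally far along, and at the transition state of the difluoromethyl member, O6-C5 and C8-C3 are about equally far along. At the transition state of the trifluoroacetyl member, C8-C3 is less advanced than O6-C5. And where on the path do these saddle points lie? The transition state is central in all four members.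

What do the atoms carry at that point? The computed charges begin with the nitrone oxygen: in rising order of the charge on O6 at the transition state: the cyanomethyl member, -0.44 e, and the difluoromethyl member, -0.43 e, about the same; the nitro member, -0.39 e; the trifluoroacetyl member, -0.36 e. Its partner in the new bond is C5, where in rising order of the charge on C5 at the transition state: the cyanomethyl member, 0.11 e, and the difluoromethyl member, 0.12 e, about the same; the nitro member, 0.16 e; the trifluoroacetyl member, 0.20 e. On the carbon that holds the varied group, in rising order of the charge on C3 at the transition state: the trifluoroacetyl member, -0.31 e; the difluoromethyl member, -0.25 e; the cyanomethyl member, -0.20 e, and the nitro member, -0.20 e, about the same. Does the charge on C3 at the transition state go with the barrier?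

Among the four members, in four of the five pairs that differ in both, the lower barrier in electronic energy above the complex of the two partners at ωB97M-V/def2-TZVP//B3LYP-D3(BJ)/def2-SVP in the gas phase goes with the more negative charge on C3 at the transition state, in the other one with the less negative; in one further pair the barrier differs though that charge does not.

One candidate remains, the reaction energy. In the calculation, in rising order of the reaction energy in electronic energy between the minima at the two ends of the path at ωB97M-V/def2-TZVP//B3LYP-D3(BJ)/def2-SVP in the gas phase: the cyanomethyl member, -25.2 kcal/mol; the nitro member, -22.5 kcal/mol; the difluoromethyl member, -20.0 kcal/mol; the trifluoroacetyl member, -18.3 kcal/mol. Does the reaction energy go along with the barrier here?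

Among the four members, in five of the six pairs that differ in both, the lower barrier in electronic energy above the complex of the two partners at ωB97M-V/def2-TZVP//B3LYP-D3(BJ)/def2-SVP in the gas phase goes with the higher reaction energy between the minima at the two ends of the path, in the other one with the lower.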